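Let us put the two cations side by side on the board and look at the one thing that differs: the ring on the central carbon. In one it is a 3-furyl group, and we draw that reaction as `c1cc([C+]([CH:8]=[CH2:5])[CH:7]=[CH2:6])co1>>c1cc(C2=[CH:7][CH2:6][CH2:5][CH+:8]2)co1`. In the other it is a 3-methoxyphenyl group, on the cation `[CH2:5]=[CH:8][C+]([CH:7]=[CH2:6])c1cccc(OC)c1`. The rest of the two structures is identical: a cationic carbon carrying two vinyl arms, one made of C8 and C5, the other of C7 and C6.

Now we read the drawing. The terminal methylene carbons C5 and C6 join, and C5-C6 is the new bond. C5-C8 and C7-C6 each drop to a single bond, and the bond from the central carbon to C7 rises to a double bond. The product `C1=C(c2ccoc2)[CH+]CC1` has a five-membered ring.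

Where does our change sit relative to all this? The varied ring stands on the carbon between C7 and C8, and that carbon neither gains nor loses a bond. C5 and C6, the atoms that gain one, lie two atoms out along the arms. So we have some open questions. What does swapping the ring do to the barrier? What do we find at each saddle point? Where does each member end up?

We take the barrier to begin with, and we need our terms for it: unless something else is named, an energy here is an electronic energy at ωB97M-V/def2-TZVP on geometries from B3LYP-D3(BJ)/def2-SVP in the gas phase and a barrier is counted from the reactant at its lowest located minimum. Going across the pair, from the 3-furyl member to the 3-methoxyphenyl member the barrier in electronic energy above the reactant at its lowest located minimum at ωB97M-V/def2-TZVP//B3LYP-D3(BJ)/def2-SVP in the gas phase goes down by 3.1 kcal/mol, from 14.3 kcal/mol to 11.2 kcal/mol.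

Next we turn to the two saddle points, and again we fix our terms: the bond orders are of Wiberg's kind, in the IAO basis and the charges are IAO charges, at B3LYP-D3(BJ)/def2-SVP. How far along the path does each member stand at its saddle point? In the calculation, the transition state is central in both members. The new bond is the one to ask about now. How long is C5-C6 in each member, and what charge sits on its two ends? Here the two members are about the same in the C5-C6 distance, the charge on C5 and the charge on C6, all at the transition state.

Then we follow each member down to its ring cation, with `COc1cccc(C2=CCC[CH+]2)c1` as the 3-methoxyphenyl one. How do the two ends of the step compare? For the pair, the reaction energy in electronic energy between the reactant and the product, each at its lowest located minimum at ωB97M-V/def2-TZVP//B3LYP-D3(BJ)/def2-SVP in the gas phase for the 3-methoxyphenyl member, -14.0 kcal/mol, is lower than that for the 3-furyl member, -10.6 kcal/mol.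

We go back to the barriers once more, now with the method behind the geometries, and there the barrier in electronic energy above the reactant at its lowest located minimum at B3LYP-D3(BJ)/def2-SVP in the gas phase for the 3-methoxyphenyl member, 14.0 kcal/mol, is lower than that for the 3-furyl member, 16.1 kcal/mol.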